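`CC[N:3]([SiH3:1])[C:6](C)=[O:9]>>CC/[N:3]=[C:6](\C)[O:9][SiH3:1]`

`COC(OC)[N:3]([SiH3:1])[C:6](C)=[O:9]>>COC(OC)/[N:3]=[C:6](\C)[O:9][SiH3:1]`

Taken from left to right as drawn, each of the two reactions is a 1,3-shift of a silyl group from nitrogen to oxygen.

Same in both, so worth writing down once: the reacting stretch is N3, C6 and O9, plus the silyl group with its silicon, Si1. The left-hand side of the ethyl member and of the dimethoxymethyl member is an amide with the silyl group on its nitrogen, N3. C6 is the carbonyl carbon and O9 the carbonyl oxygen. The right-hand side of each is a silyl imidate, with the silyl group on O9. Bond changes, identical for both members: Si1-O9 is the new bond and Si1-N3 is gone. N3-C6 rises to a double bond. C6-O9 drops to a single bond.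

The one thing that differs is the group on N3. In the ethyl member it is an ethyl group, attached through its methylene carbon. In the dimethoxymethyl member it is a dimethoxymethyl group, attached through a carbon bearing two methoxy groups and one hydrogen. On both sides of both reactions, this group sits directly on N3, an atom whose bonds change. Its attached carbon is next to N3, and its remaining atoms are further off.

Reactants and products keep the structures optimised at B3LYP-D3(BJ)/def2-SVP, where their harmonic frequencies are computed as well; both reaction energies are defined alike: the difference between the reactant and the product, each at its lowest located minimum, with the left-hand side subtracted; what is compared throughout is the reaction energy at B3LYP-D3(BJ)/def2-SVP in the gas phase; two reaction energies within 1.0 kcal/mol of each other are too close to call; otherwise the more negative one is named as the lower; the conditions behind a free energy are an ideal gas at 1 atm for each molecule, and 298.15 K.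

The reaction energies in electronic energy are 5.8 kcal/mol (the ethyl member) and 6.7 kcal/mol (the dimethoxymethyl member); neither is named as the lower, since 0.9 kcal/mol is too close to call.

The ethyl member's reaction energy in free energy amounts to 4.5 kcal/mol, the dimethoxymethyl member's to 6.0 kcal/mol: the ethyl member is lower in reaction energy by 1.5 kcal/mol.

Subtracting the ethyl member's reaction energy from the dimethoxymethyl member's gives the energy of a formal exchange: the dimethoxymethyl member's reaction forwards, the ethyl member's backwards.

The shifts from electronic energy to free energy are -1.3 kcal/mol (the ethyl member) and -0.7 kcal/mol (the dimethoxymethyl member); the difference between the two changes by 0.6 kcal/mol, from +0.9 kcal/mol to +1.5 kcal/mol.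

In this class, where 216 pairs of 160 reactions are counted, 0.5 kcal/mol is the median size of a difference's change, 0.9 kcal/mol that of a reaction energy's shift; in eight pairs out of ten the change is 1.0 kcal/mol or less; of 95 pairs with a lower member in electronic energy, that member is still the lower in free energy in 66, the other one in none, and the call is too close in 29; the pairs counted for the class include this pair.

For one more pair from the class, take the difference as it stands in electronic energy and use that value in free energy: eight pairs out of ten stay within 1.0 kcal/mol; the lower member stays the lower in 66 of 95 pairs that can be ranked; for a single reaction energy the median shift is 0.9 kcal/mol: above a difference's 0.5 kcal/mol, yet under twice that; whether the harmonic treatment is right in itself, these counts do not say.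

This pair's own difference changes by 0.6 kcal/mol between the two settings, within the rule's 1.0 kcal/mol; the call is too close in electronic energy; in free energy the lower reaction energy belongs to the ethyl member.

How often such an estimate holds was counted on some computed cases of the class; for further cases it may hold less often.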